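What happens at the reacting atoms of this step, and how large is the correction to its barrier? On the five-membered carbon ring of `COC(=O)[C:4]1=[CH:8][CH:3]=[CH:5]C1`, a methyl ester group sits on C4, which is doubly bonded to C8. C8 is singly bonded to C3, and C3 is doubly bonded to C5. One methylene carbon links C5 back to C4 and closes the ring. In `FC(F)(F)[CH:9]=[O:7]`, C9 carries a trifluoromethyl group and a hydrogen and is doubly bonded to O7. The reaction as drawn is `COC(=O)[C:4]1=[CH:8][CH:3]=[CH:5]C1.FC(F)(F)[CH:9]=[O:7]>>COC(=O)[C@@:4]12C[C@@H:5]([CH:3]=[CH:8]1)[O:7][C@H:9]2C(F)(F)F`. The step drawn here, read from left to right, is a hetero-Diels-Alder reaction of a diene with a heterodienophile.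

The diene ends are C4, which bears the ester group, and C5, which bears a hydrogen. The heterodienophile offers C9 and O7, the two ends of its carbon-oxygen double bond. Two bonds form: C4-C9 joins carbon to carbon, and C5-O7 joins carbon to oxygen. Within the diene, C4-C8 drops to a single bond, C3-C5 drops to a single bond, and C8-C3 rises to a double bond. C9-O7 drops to a single bond. At the saddle point, the reacting atoms form a ring of six atoms, and its shape is endo, with the ester carbonyl group s-trans to the reacting C4-C8 double bond. The product `COC(=O)[C@:4]12[CH:8]=[CH:3][C@H:5](C1)[O:7][C@H:9]2C(F)(F)F` is bicyclic, and the methylene carbon now bridges C4 and C5. C4 bears the ester group, the methylene carbon, C8 and C9. C5 bears O7, C3, the methylene carbon and a hydrogen. C9 bears O7, C4, the trifluoromethyl group and a hydrogen.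

The two barriers are taken from the separated molecules; one level serves throughout, B3LYP-D3(BJ)/def2-SVP, for geometries and harmonic frequencies too; free energies are for ideal gases at 1 atm each, 298.15 K; in this class two molecules meet at the saddle point. The Gibbs free energy of activation is the electronic barrier plus the changes in zero-point energy and thermal enthalpy, plus the entropy term, which is minus the temperature times the change in entropy. This step's barrier goes from 8.2 kcal/mol in electronic energy to 24.4 kcal/mol in free energy: by +16.2 kcal/mol. Taken alone the entropy term amounts to +15.0 kcal/mol; joining two freely moving molecules into one unit at the saddle point trades translation and rotation for vibration. The class is counted over 630 steps: their median correction is +15.1 kcal/mol, and four in five of them fall between +14.2 kcal/mol and +15.9 kcal/mol; the step told here lies over that range. With 15.1 kcal/mol added, the electronic barrier met the barrier in free energy within 0.9 kcal/mol in at least four of five counted steps; the same serves for a further step of the class. Here: 8.2 kcal/mol plus 15.1 kcal/mol makes 23.3 kcal/mol, against 24.4 kcal/mol computed: 1.1 kcal/mol apart, outside the margin.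

How often such an estimate holds was counted on some computed cases of the class; for further cases it may hold less often.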